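Two bonds have to be made in `O=[N+]([O-])c1cccc([N:7]=[N+:6]=[N-:3])c1.N#C/[CH:9]=[CH:4]/C#N>>N#C[C@@H:9]1[N:7](c2cccc([N+](=O)[O-])c2)[N:6]=[N:3][C@H:4]1C#N`: N7-C9 and N3-C4. No bond breaks as drawn. C9-C4 drops to a single bond, and N7-N6 drops to a single bond. Which atoms meet? The end nitrogen N3 goes to C4, and N7, the nitrogen that carries the nitrophenyl ring, goes to C9. Now count round the new ring in the product: C9, N7, N6, N3, C4, five atoms, with a cyano group on each carbon. The step drawn here, read from left to right, is a 1,3-dipolar cycloaddition of an azide to an alkene.

What do we mean when we say "the barrier" of this step? One saddle point can be quoted as several different numbers, all of them correct. You therefore have to put some questions to any number you meet. What kind of energy is it? From which zero is it counted? At which level of theory? Let us fix one convention and then see what moves.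

For this step, what follows is electronic energy at ωB97M-V/def2-TZVP on geometries from B3LYP-D3(BJ)/def2-SVP in the gas phase, with each barrier counted from the separated molecules, wherever nothing else is named. How high is the climb, then? The calculation gives a 19.9 kcal/mol barrier at ωB97M-V/def2-TZVP//B3LYP-D3(BJ)/def2-SVP in the gas phase, in electronic energy, above the separated molecules.

What happens when you keep the structures and change the level? Level after level on the same structures (the saddle point and the minima on both sides, from B3LYP-D3(BJ)/def2-SVP), the barrier in electronic energy above the separated molecules in the gas phase reads 15.2 kcal/mol at B3LYP-D3(BJ)/def2-SVP, 19.0 kcal/mol at B3LYP-D3(BJ)/def2-TZVP, 19.5 kcal/mol at ωB97X-D/6-311+G(d,p), 18.3 kcal/mol at ωB97X-D/def2-SVP and 19.9 kcal/mol at ωB97M-V/def2-TZVP. And how does each compare with the level that produced the geometries? Hold the functional and change the basis set: in electronic energy in the gas phase, the change from B3LYP-D3(BJ)/def2-SVP to B3LYP-D3(BJ)/def2-TZVP//B3LYP-D3(BJ)/def2-SVP raises the barrier, counted from the separated molecules, by 3.8 kcal/mol. Now change the functional and keep the basis set: in electronic energy in the gas phase, the change from B3LYP-D3(BJ)/def2-SVP to ωB97X-D/def2-SVP//B3LYP-D3(BJ)/def2-SVP raises the barrier, counted from the separated molecules, by 3.1 kcal/mol. Change both, and in electronic energy in the gas phase, the change from B3LYP-D3(BJ)/def2-SVP to ωB97X-D/6-311+G(d,p)//B3LYP-D3(BJ)/def2-SVP raises the barrier, counted from the separated molecules, by 4.3 kcal/mol.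

Where does the step lead? The path ends with a -13.7 kcal/mol reaction energy at ωB97M-V/def2-TZVP//B3LYP-D3(BJ)/def2-SVP in the gas phase, in electronic energy, between the minima at the two ends of the path. The calculation also has a -7.5 kcal/mol reaction energy at B3LYP-D3(BJ)/def2-SVP in the gas phase, in electronic energy, between the minima at the two ends of the path.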